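The reactant `[NH2:1][C:9](=[O:3])[CH2:5][CH:8]=O` carries two carbonyl groups on one methylene carbon. C5 is that methylene; on one side it is bonded to the aldehyde carbon C8, on the other to the amide carbon C9, which bears the oxygen O3 and the amino nitrogen N1. The products are the ketene `C=C=O` and formamide, `NC=O`. Read with labels, `O=[CH:8][CH2:5][C:9](=[O:3])[NH2:1]>>[O:3]=[C:9]=[CH2:5].O=[CH:8][NH2:1]`, the step moves the formyl group from carbon to nitrogen. The bond N1-C8 forms, C5-C8 breaks and C9-N1 breaks, and C5-C9 rises to a double bond. The atoms N1, C9, C5 and C8 make up a ring of four in the transition state, and no hydrogen changes its place.

From the structures alone, a forecaster reasoned that the nitrogen lone pair is the only nucleophile at hand (a mistake, since an amide is normally more nucleophilic at its oxygen) and that the aldehyde carbon is the most electrophilic site. It expected the addition of nitrogen to that carbon to open the sequence, with the cleavage of the bond to the methylene carbon coming afterwards. The forecaster pictured the path as two stages over a single transition state, an addition that would be followed by the fragmentation proper. The forecaster judged that a four-membered ring is awkward for an amide and that the products should lie above the reactant. The transition state was therefore expected to be late, and the barrier was expected to sit in the upper range for unimolecular thermal steps.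

Two conventions are needed to follow the path. For the energies, energies are given in electronic energy at B3LYP-D3(BJ)/def2-SVP in the gas phase, unless something else is named, and a barrier is counted from the minimum at the reactant end of the path. For the bonds, the charges are IAO charges and the bond orders are of Wiberg's kind, in the IAO basis.

The place to look on the reactant side is the contact between nitrogen and the aldehyde carbon, set beside the two bonds that are to be given up: at 25% of the stretch of the path in which the bonds change the electronic energy at B3LYP-D3(BJ)/def2-SVP in the gas phase is 43.0 kcal/mol above the minimum at the reactant end of the path, with N1-C8 at 1.96 Å (bond order 0.29), C5-C8 at 1.78 Å (0.79), C9-N1 at 1.45 Å (0.98).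

The next question is where the top of the path lies. The calculation finds that the transition state comes at 46% of the stretch of the path in which the bonds change. For the state of the two bonds at C8 there, at the transition state, C5-C8 and N1-C8 are about equally far along. The climb to this point comes out as a 59.9 kcal/mol barrier in electronic energy above the minimum at the reactant end of the path at B3LYP-D3(BJ)/def2-SVP in the gas phase. On the same geometries the calculation gives a 61.3 kcal/mol barrier in electronic energy above the minimum at the reactant end of the path at ωB97M-V/def2-TZVP//B3LYP-D3(BJ)/def2-SVP in the gas phase. On the height, the blind forecast of 58.0 kcal/mol for the barrier in electronic energy above the minimum at the reactant end of the path at B3LYP-D3(BJ)/def2-SVP in the gas phase came out 1.9 kcal/mol too low, which counts as a hit. On the position, the blind forecast that the transition state would be late does not hold: judged by how far the bond changes have come, the transition state is central.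

How are the three bond changes spread over the path? The calculation places them as follows: C5-C8 reaches half of its change at 42% of the stretch of the path in which the bonds change, N1-C8 reaches half of its change at 45% of that stretch, and C9-N1 reaches half of its change at 59% of that stretch. On the sequence, the blind forecast that N1-C8 would change before C5-C8 along the path stays open: the calculation does not settle it.

Beyond the top, the bond to watch is the one between the amide carbon and nitrogen, together with what remains between the methylene and the formyl carbon: at 75% of the stretch of the path in which the bonds change the electronic energy at B3LYP-D3(BJ)/def2-SVP in the gas phase is 47.1 kcal/mol above the minimum at the reactant end of the path, with N1-C8 at 1.44 Å (bond order 0.99), C5-C8 at 2.57 Å (0.07), C9-N1 at 1.87 Å (0.39).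

What is left is the shape of the path as a whole, and here the blind forecast that the path would run in two stages does not hold: the path runs in one stage.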